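Bonds to sort out in `FC(F)(F)[C:2]#[N+:9][O-:1].O=C1C=C(Cl)C(=O)[CH:5]=[CH:8]1>>O=C1C=C(Cl)C(=O)[C@@H:5]2[C:2](C(F)(F)F)=[N:9][O:1][C@H:8]12`: C2-C5 and O1-C8 are the two that form, and nothing is drawn as breaking outright. The nitrile oxide is a chain of three atoms: C2 triple-bonded to N9, N9 with the formal plus charge, and O1 on N9 with the formal minus charge. C2 has a trifluoromethyl group as its one substituent. The other molecule is a benzoquinone: a six-membered ring with two carbonyl groups opposite each other and one chlorine on a ring carbon. Of its two ring double bonds, C5-C8 is the one that reacts, with a hydrogen on each of C5 and C8. C5 stands next to the carbonyl carbon whose other neighbour bears the chlorine. C8 stands next to the other carbonyl carbon, whose other neighbour is a ring carbon with a hydrogen. In the reaction, C5-C8 drops to a single bond, C2-N9 ends as a double bond, and the formal charges on N9 and O1 are gone. New in the product is a ring of five atoms, C2, N9, O1, C8 and C5, and C5 and C8, each still holding its hydrogen, are now stereocentres.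

35 reactions that we have computed ourselves make up a card (the numbers of one class's reactions, counted together) of this reaction's class: each is, as drawn, a 1,3-dipolar cycloaddition of a nitrile oxide to an alkene; they all pair a nitrile oxide with a 2-substituted 1,4-benzoquinone; in all they have 14 to 18 non-hydrogen atoms. All energies here are electronic, at ωB97M-V/def2-TZVP//B3LYP-D3(BJ)/def2-SVP in the gas phase, and a barrier is measured from the separated molecules. The barriers on the card centre on a median of 8.8 kcal/mol and, for eight of ten, stay between 6.0 kcal/mol and 11.1 kcal/mol. Tried on its own members, each left out in turn, the median of the others misses the calculated barrier by 1.9 kcal/mol on the mean; 57% of these estimates lie within two kcal/mol. The other members' median gives this reaction 8.7 kcal/mol. This reaction's own calculation finds a barrier of 10.5 kcal/mol. Against the card's middle eight tenths this barrier lies inside the span. Estimate and calculation lie 1.8 kcal/mol apart, the estimate too low; on the mean the card errs by 1.9 kcal/mol, so this miss is about as large. At the saddle point, in eight of ten of the card's reactions C2-C5 measures between 2.09 Å and 2.20 Å; the card's estimate is 2.14 Å, the calculated length 2.17 Å; in eight of ten of the card's reactions O1-C8 measures between 2.16 Å and 2.37 Å; the card's estimate is 2.26 Å, the calculated length 2.35 Å.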